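Look at the two structures with me, and start where the forecaster started. The forecaster thought at once of a shift of the vinyl group from oxygen to the neighbouring nitrogen. You can read the rest off the drawing. In `[H]/N=C\[N:3](C)[O:8][CH:7]=C` the vinyl carbon C7 hangs on O8, and O8 hangs on N3, which also carries a methyl group and the carbon of the imine. In `[H]/N=C\[N+:3](C)([O-:8])[CH:7]=C` C7 sits on N3, the nitrogen has four substituents and a formal positive charge, and O8 has a formal negative charge. The bond N3-C7 forms and the bond C7-O8 breaks. The reacting atoms N3, C7 and O8 make up a ring of three atoms at the transition state.

What did the forecaster make of the energy? The forecaster reasoned that the product, with its separated formal charges, should lie above the ether. From that it reasoned that the transition state would come late. The forecaster thought that the pi system of the vinyl group could bridge the two heteroatoms, so that C7 would stay partly bonded to both during the passage. It reasoned that the lone pair on N3 would be shared with the imine, and that taking on a fourth substituent would cost N3 this sharing. The forecaster argued that the growing negative charge on O8 would find no support other than the cationic nitrogen. A tight three-atom ring was expected to add its own cost, so the forecaster expected a high barrier. For the geometry the forecaster pictured C7 perched over the nitrogen-oxygen bond with both partial bonds stretched, and it guessed that C7-O8 would be the longer of the two.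

Now to the optimised saddle point, geometry first. How close has C7 come to the nitrogen? The calculation finds N3-C7 at 1.59 Å at the transition state, on the way to N3-C7 at 1.47 Å at the product end of the path. The blind forecast of 1.85 Å for N3-C7 at the transition state is 0.26 Å longer than the calculated value. And the bond to oxygen? It starts as C7-O8 at 1.37 Å at the reactant end of the path, and the saddle point has C7-O8 at 1.65 Å at the transition state. On this distance, the forecast of 2.00 Å for C7-O8 is 0.35 Å longer than the calculated value.

How far along is the change in bonding? A word on terms: by bond order is meant the Wiberg bond order in the IAO basis, by charge the IAO charge, at B3LYP-D3(BJ)/def2-SVP. Computed in that way, N3-C7 has made 70% of its change in bond order at the transition state, and C7-O8 has made 52% of its change in bond order. Across the pair, the two forming and breaking bonds have made 61% of their change in bond order on average. As to where the saddle point lies on the path, the blind forecast that the transition state would be late holds: the saddle point is late.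

That leaves the height of the climb. You need the convention before the number: energies are given in electronic energy at M06-2X/def2-TZVP//B3LYP-D3(BJ)/def2-SVP in the gas phase, unless something else is named, and a barrier is counted from the minimum at the reactant end of the path. The two ends of the path are separated by a 30.8 kcal/mol reaction energy in electronic energy between the minima at the two ends of the path at M06-2X/def2-TZVP//B3LYP-D3(BJ)/def2-SVP in the gas phase. How high is the top? The migration of the vinyl group faces a 58.9 kcal/mol barrier in electronic energy above the minimum at the reactant end of the path at M06-2X/def2-TZVP//B3LYP-D3(BJ)/def2-SVP in the gas phase. For the height, the blind forecast of 42.0 kcal/mol for the barrier in electronic energy above the minimum at the reactant end of the path at M06-2X/def2-TZVP//B3LYP-D3(BJ)/def2-SVP in the gas phase lies 16.9 kcal/mol under the calculated value.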